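Student: In `C[CH2:8][O:5][C:2](=O)CO>>C[CH:8]=[O:5].O=[CH:2]CO`, which bonds have to be made and broken, and what does its barrier come to in two kinds of calculation, with what allowance for a next step like it?

Tutor: The bond to make is C2-H8, and the bonds to break are C8-H8 and O5-C2. This step is classed by the bonds that change in it: a carbon-hydrogen bond forms, a carbon-hydrogen bond breaks, a carbon-oxygen bond breaks and a carbon-oxygen single bond becomes a double bond; the other members are steps that start from one molecule, taken from two public data sets and computed anew, that share this pattern. The class takes in which changing bonds share an atom and leaves out all else in a structure; in size the members go up to 9 non-hydrogen atoms.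

The reactant is one molecule, ethyl hydroxyacetate. C2 is the carbonyl carbon of its ester group, and it carries a doubly bonded oxygen, a hydroxymethyl group and the ester oxygen O5. O5 is joined on its other side to C8, the methylene carbon of the ethyl group. C8 bears a methyl group and two hydrogens, and H8 is one of these two. The reacting atoms are C2, O5, C8 and H8, and at the saddle point they form a ring of four atoms.

The step gives two molecules. In the first, acetaldehyde, C8-O5 rises to a double bond, and C8 now bears the methyl group and one hydrogen. In the second, glycolaldehyde, C2 now bears the former H8 in place of O5, which makes it an aldehyde carbon.

Geometries from B3LYP-D3(BJ)/def2-SVP; on them electronic energies in the gas phase, barriers from the minimum at the reactant end of the path. This step's barrier reads 76.1 kcal/mol at B3LYP-D3(BJ)/def2-SVP and 77.5 kcal/mol at ωB97M-V/def2-TZVP, a move by +1.4 kcal/mol. Eight of ten of the 64 steps of its class computed alike show a move between +1.3 kcal/mol and +4.9 kcal/mol, with a median of +2.5 kcal/mol: this step lies inside that span. For a next step computed alike expect the barrier at ωB97M-V/def2-TZVP within 2.4 kcal/mol of its barrier at B3LYP-D3(BJ)/def2-SVP plus the class's median: eight of ten or more of the counted steps lay inside. Left as it stands, this step's 76.1 kcal/mol at B3LYP-D3(BJ)/def2-SVP lies 1.4 kcal/mol from its barrier at ωB97M-V/def2-TZVP; the class's median added gives a sum of 78.6 kcal/mol, 1.1 kcal/mol away: within the allowance. This step belongs to the 64 steps counted.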